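Notes to self on a pair that differs in one alkyl group. Read the drawn structures before anything else. The ethyl member is `CC[C:1](O)=[O:5].C[CH2:8][OH:2]>>CC[C:1](O)([O:5][CH2:8]C)[OH:2]`, the methyl member is `C[C:1](O)=[O:5].C[CH2:8][OH:2]>>C[C:1](O)([O:5][CH2:8]C)[OH:2]`. In both, the acid partner has a carbonyl carbon C1 that carries a hydroxyl group, the doubly bonded oxygen O5 and one alkyl group. The alcohol partner is ethanol in both, with its oxygen O2 bonded to the methylene carbon C8. Between reactants and product, O2-C1 forms, C8-O5 forms, C8-O2 breaks, and C1-O5 drops to a single bond. The four reacting atoms C1, O5, C8 and O2 make up a ring of four atoms at the transition state. The product is one molecule, with two hydroxyl groups, an ethoxy group and the alkyl group around C1.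

What is changed: the alkyl group on C1, ethyl in `CC[C:1](=[O:5])O` and methyl in `C[C:1](=[O:5])O`. It sits directly on an atom that gains a bond. The extra carbon itself is one position removed from C1.

Now the view from the structures alone. The forecaster reasoned that an ethyl group would donate slightly more electron density to the acyl carbon than a methyl group, which should make that carbon a slightly poorer target for the alcohol oxygen. It also thought the longer chain would take up a little more room around the compact ring. The forecaster argued that extra weak attractive contacts between the added methylene and the ethanol fragment would partly offset both effects. The forecaster concluded that these influences should be small and partly cancelling, so that the two barriers would be effectively equal with only a very small gap.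

Conventions for the energies: the level is B3LYP-D3/TZVP in the gas phase and the energies are given in electronic energy, unless something else is named; a barrier is counted from the separate reactants, each as the data set optimised it on its own. The energies are the RGD1 data set's own, at B3LYP-D3/TZVP; the set assigned each saddle point to its reaction with a trained classifier and reports no path followed from any of them at a DFT level; bond orders and charges are ours, at B3LYP-D3(BJ)/def2-SVP on the data set's geometries. On which member comes out where, the blind forecast that the two barriers would come out about the same does not hold: the barrier in electronic energy at B3LYP-D3/TZVP in the gas phase (above the separate reactants, each as the data set optimised it on its own) for the methyl member, 63.0 kcal/mol, is lower than that for the ethyl member, 68.3 kcal/mol. The blind forecast of 0.5 kcal/mol for the gap between the two barriers in electronic energy at B3LYP-D3/TZVP in the gas phase (above the separate reactants, each as the data set optimised it on its own) came out 4.8 kcal/mol too small. Set side by side, the barrier in electronic energy at B3LYP-D3/TZVP in the gas phase (above the separate reactants, each as the data set optimised it on its own) of the ethyl member lies 5.3 kcal/mol above that of the methyl member.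

Next, each member's saddle point, bond by bond. A word on definitions: the charges are IAO charges and the bond orders are of Wiberg's kind, in the IAO basis, at B3LYP-D3(BJ)/def2-SVP on the data set's geometries. The varied group stands on C1. The bond to ask about at that atom is O2-C1, set against the other forming bond. For the ethyl member, O2-C1 at the transition state of the ethyl member, 1.53 Å, is shorter than C8-O5, 2.23 Å, and at the transition state of the ethyl member, O2-C1 is further along than C8-O5. For the methyl member, O2-C1 at the transition state of the methyl member, 1.53 Å, is shorter than C8-O5, 2.23 Å, and at the transition state of the methyl member, O2-C1 is further along than C8-O5.

Then the two bonds at C8. In the ethyl member, C8-O5 at the transition state of the ethyl member, 2.23 Å, is longer than C8-O2, 2.11 Å, and at the transition state of the ethyl member, C8-O5 is less advanced than C8-O2. In the methyl member, C8-O5 at the transition state of the methyl member, 2.23 Å, is longer than C8-O2, 2.10 Å, and at the transition state of the methyl member, C8-O2 is further along than C8-O5.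

Putting the two saddle points next to each other, the two members are about the same in the O2-C1 distance, the C8-O5 distance, the C8-O2 distance, the charge on C1, the charge on O5, the charge on C8 and the charge on O2, all at the transition state. As to position, the transition state is central in both members.

What remains is the product side of the step: the reaction energy in electronic energy at B3LYP-D3/TZVP in the gas phase (between the molecules of the two sides, each as the data set optimised it on its own) for the ethyl member, 4.0 kcal/mol, is higher than that for the methyl member, -1.9 kcal/mol.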